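`C=CC[N:4]=[N+:8]=[N-:2].C/[CH:7]=[CH:5]\CO`

Start with what is drawn on the board. One molecule is an azide: the chain N4, N8, N2, with an allyl group on N4. The other is an alkene with its double bond between C5 and C7, a hydroxymethyl group on C5 and a methyl group on C7. Here is the step: `C=CC[N:4]=[N+:8]=[N-:2].C/[CH:7]=[CH:5]\CO>>C=CC[N:4]1[N:8]=[N:2][C@@H:5](CO)[C@H:7]1C`.

The step drawn here, read from left to right, is a 1,3-dipolar cycloaddition of an azide to an alkene.

Which bonds must form? Two bonds form, N4-C7 and N2-C5. The product carries a five-membered ring of N4, N8, N2, C5 and C7, and the allyl group keeps its own double bond on the product side.

What would you expect from these structures alone? One would expect the whole cost to lie in bending the azide and pyramidalizing C5 and C7. The forecaster reasoned that neither substituent would do much for the azide, so the alkene should react as a plain unactivated one. The forecaster thought the groups on C5 and C7 would raise the barrier. The forecaster expected the exchange of pi bonds for sigma bonds to release energy. It thought the new ring would be weak and that the neighbouring groups would trim the gain. It guessed an energy release of about the size of the barrier.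

So how high is the climb? The setting, unless another is named: electronic energy, ωB97M-V/def2-TZVP//B3LYP-D3(BJ)/def2-SVP, the gas phase, with a barrier measured from the separated molecules. The calculation gives a barrier of 17.3 kcal/mol in electronic energy above the separated molecules at ωB97M-V/def2-TZVP//B3LYP-D3(BJ)/def2-SVP in the gas phase. The blind forecast of 24.0 kcal/mol for the barrier in electronic energy above the separated molecules at ωB97M-V/def2-TZVP//B3LYP-D3(BJ)/def2-SVP in the gas phase came out 6.7 kcal/mol too high.

Counted from where, though? So far you have counted from the separated molecules. The two partners also form a complex, and from that minimum you get a barrier of 23.1 kcal/mol in electronic energy above the complex of the two partners at ωB97M-V/def2-TZVP//B3LYP-D3(BJ)/def2-SVP in the gas phase. How far apart do the two zeros lie at the level of the geometries? Counted from the complex of the two partners the barrier in electronic energy at B3LYP-D3(BJ)/def2-SVP in the gas phase is 9.1 kcal/mol higher than counted from the separated molecules. Keep basis-set superposition in mind: with a double-zeta basis, partners that sit close use each other's basis functions, so the complex and the saddle point both come out a few kcal/mol too low relative to the separated molecules.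

Now keep the geometries and change only the method. With the saddle point and the minima on both sides kept as optimised at B3LYP-D3(BJ)/def2-SVP, the barrier in electronic energy above the separated molecules in the gas phase comes to 10.4 kcal/mol at B3LYP-D3(BJ)/def2-SVP, 14.0 kcal/mol at PBE0-D3(BJ)/def2-TZVP, 14.7 kcal/mol at ωB97X-D/def2-SVP, 19.0 kcal/mol at ωB97X-D/def2-TZVP and 17.3 kcal/mol at ωB97M-V/def2-TZVP. Step through these one at a time. Set against B3LYP-D3(BJ)/def2-SVP, PBE0-D3(BJ)/def2-TZVP//B3LYP-D3(BJ)/def2-SVP raises the barrier, counted from the separated molecules, by 3.6 kcal/mol; both barriers are in electronic energy in the gas phase. Keep the basis of the geometries and change the functional, and set against B3LYP-D3(BJ)/def2-SVP, ωB97X-D/def2-SVP//B3LYP-D3(BJ)/def2-SVP raises the barrier, counted from the separated molecules, by 4.3 kcal/mol; both barriers are in electronic energy in the gas phase. Take that functional on to the other basis, and set against B3LYP-D3(BJ)/def2-SVP, ωB97X-D/def2-TZVP//B3LYP-D3(BJ)/def2-SVP raises the barrier, counted from the separated molecules, by 8.6 kcal/mol; both barriers are in electronic energy in the gas phase.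

What about a surrounding medium? Four continuum settings come last. The barrier, counted from the separated molecules, moves by 0.9 kcal/mol on the way from the gas phase into a conductor-like polarizable continuum model of toluene, at B3LYP-D3(BJ)/def2-SVP, in electronic energy: the two values count as about the same. Turn to the second model of that solvent, and the barrier, counted from the separated molecules, moves by 0.7 kcal/mol on the way from the gas phase into the SMD (solvation model based on density) continuum model of toluene, at B3LYP-D3(BJ)/def2-SVP, in electronic energy: the two values count as about the same. The third case: the barrier, counted from the separated molecules, rises by 1.5 kcal/mol on the way from the gas phase into a conductor-like polarizable continuum model of acetonitrile, at B3LYP-D3(BJ)/def2-SVP, in electronic energy. And the fourth: the barrier, counted from the separated molecules, moves by 0.0 kcal/mol on the way from the gas phase into the SMD (solvation model based on density) continuum model of acetonitrile, at B3LYP-D3(BJ)/def2-SVP, in electronic energy: the two values count as about the same.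

Where does the step lead? The path has a -29.3 kcal/mol reaction energy in electronic energy between the minima at the two ends of the path at ωB97M-V/def2-TZVP//B3LYP-D3(BJ)/def2-SVP in the gas phase. It also shows a -22.7 kcal/mol reaction energy in electronic energy between the minima at the two ends of the path at B3LYP-D3(BJ)/def2-SVP in the gas phase. The step comes to a -36.3 kcal/mol reaction energy in electronic energy between the separate, relaxed molecules of the two sides at ωB97M-V/def2-TZVP//B3LYP-D3(BJ)/def2-SVP in the gas phase. The blind forecast of -24.0 kcal/mol for the reaction energy in electronic energy between the separate, relaxed molecules of the two sides at ωB97M-V/def2-TZVP//B3LYP-D3(BJ)/def2-SVP in the gas phase came out 12.3 kcal/mol too high.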